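What can be trusted before any energy enters? Only the drawing, so start there: `C[C:1](=O)[C@:4]1(C)[CH:8]=[CH:5][C:6](c2ccc(F)cc2)=[CH:7]1>>C[C:1](=O)[C@H:8]1[C:4](C)=[CH:7][C:6](c2ccc(F)cc2)=[CH:5]1`. In the reactant, C4 is a ring carbon with four bonds to carbon: the methyl group, the acetyl carbon C1, and the ring atoms C7 and C8. C8 carries a hydrogen and is double-bonded to C5. C6 carries the fluorophenyl group and is double-bonded to C7, and C7 closes the five-membered ring back to C4.

What has to change? On the product side the acetyl group stands on C8, beside that hydrogen, and C4 holds the methyl group. So C1-C8 forms and C1-C4 breaks. The ring bonds change with them: C4-C7 rises to a double bond, C5-C6 rises to a double bond, C8-C5 drops to a single bond and C6-C7 drops to a single bond. The step drawn here, read from left to right, is a [1,5]-sigmatropic shift of an acyl group around a cyclopentadiene ring.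

Any barrier for this step is a barrier at some level, so where were the structures found? The saddle point and the minima on both sides were optimised at B3LYP-D3(BJ)/def2-SVP, and every other level here is a single point on those geometries. Barriers are counted from the reactant at its lowest located minimum; unless something else is named they are given in electronic energy, in the gas phase, at B3LYP-D3(BJ)/def2-SVP. How high is the saddle point, then? The optimisation itself yields an 18.9 kcal/mol barrier in electronic energy above the reactant at its lowest located minimum at B3LYP-D3(BJ)/def2-SVP in the gas phase. What does a second basis set give on these geometries? The calculation has a 19.0 kcal/mol barrier in electronic energy above the reactant at its lowest located minimum at B3LYP-D3(BJ)/6-31G(d)//B3LYP-D3(BJ)/def2-SVP in the gas phase. And a second functional, on the first basis set? That single point comes to a 21.1 kcal/mol barrier in electronic energy above the reactant at its lowest located minimum at ωB97X-D/def2-SVP//B3LYP-D3(BJ)/def2-SVP in the gas phase. And the second functional on a third basis set? Here stands a 21.5 kcal/mol barrier in electronic energy above the reactant at its lowest located minimum at ωB97X-D/6-311+G(d,p)//B3LYP-D3(BJ)/def2-SVP in the gas phase.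

The two ring isomers also need comparing: how do they stand against each other? The optimised minima give a reaction energy of -2.9 kcal/mol in electronic energy between the separate, relaxed molecules of the two sides at B3LYP-D3(BJ)/def2-SVP in the gas phase. With the second basis set comes a reaction energy of -3.1 kcal/mol in electronic energy between the separate, relaxed molecules of the two sides at B3LYP-D3(BJ)/6-31G(d)//B3LYP-D3(BJ)/def2-SVP in the gas phase. The second functional gives a reaction energy of -2.9 kcal/mol in electronic energy between the separate, relaxed molecules of the two sides at ωB97X-D/def2-SVP//B3LYP-D3(BJ)/def2-SVP in the gas phase on the first basis set and a reaction energy of -2.9 kcal/mol in electronic energy between the separate, relaxed molecules of the two sides at ωB97X-D/6-311+G(d,p)//B3LYP-D3(BJ)/def2-SVP in the gas phase on the third.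

One question is left for the saddle point: how far does each single point stand from the number of the optimisation? For the second basis set, going from B3LYP-D3(BJ)/def2-SVP to B3LYP-D3(BJ)/6-31G(d)//B3LYP-D3(BJ)/def2-SVP, in electronic energy in the gas phase, moves the barrier, counted from the reactant at its lowest located minimum, by 0.1 kcal/mol, which counts as about the same. For the second functional on the first basis set, going from B3LYP-D3(BJ)/def2-SVP to ωB97X-D/def2-SVP//B3LYP-D3(BJ)/def2-SVP, in electronic energy in the gas phase, raises the barrier, counted from the reactant at its lowest located minimum, by 2.1 kcal/mol. And for the second functional on the third basis set, going from B3LYP-D3(BJ)/def2-SVP to ωB97X-D/6-311+G(d,p)//B3LYP-D3(BJ)/def2-SVP, in electronic energy in the gas phase, raises the barrier, counted from the reactant at its lowest located minimum, by 2.5 kcal/mol.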